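What sits on the reacting atoms in `CC[C:4](C(=O)OC)=[N+:1]=[N-:2].FC(F)[C:8]#[CH:6]>>CC[C@:4]1(C(=O)OC)[N:1]=[N:2][C:8](C(F)F)=[CH:6]1`? C4 carries an ethyl group and the ester group and is bonded to N1, N1 is bonded to N2, C8 carries the difluoromethyl group, and C6 carries one hydrogen. As drawn, from left to right, this step is a 1,3-dipolar cycloaddition of a diazo compound to an alkyne. Which bonds must change? C4-C6 and N2-C8 form, a new ring of five atoms closes, C4-N1 drops to a single bond, and C6-C8 drops from a triple to a double bond.

What should the structures alone promise? The forecaster reasoned that conjugation with the ester group on C4 would stabilise the dipole and raise the barrier. The forecaster reasoned that trading pi bonds for sigma bonds should be strongly downhill. It expected the lost conjugation of the diazo ester to hold that release of energy back.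

Before any number can answer this, its terms have to be fixed: unless the sentence names something else, read every energy as electronic energy at ωB97M-V/def2-TZVP on geometries from B3LYP-D3(BJ)/def2-SVP in the gas phase and every barrier as measured from the separated molecules. How high, then, is the saddle point? The calculation finds a barrier of 13.8 kcal/mol above the separated molecules, in electronic energy at ωB97M-V/def2-TZVP//B3LYP-D3(BJ)/def2-SVP in the gas phase. On the height of that climb, the blind forecast of 17.0 kcal/mol for the barrier in electronic energy above the separated molecules at ωB97M-V/def2-TZVP//B3LYP-D3(BJ)/def2-SVP in the gas phase lies 3.2 kcal/mol over the calculated value.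

What does the zero-point term do to that height? The step then shows a barrier of 14.5 kcal/mol above the separated molecules, in electronic energy with zero-point energy at ωB97M-V/def2-TZVP//B3LYP-D3(BJ)/def2-SVP in the gas phase. And what of enthalpy? It brings a barrier of 14.1 kcal/mol above the separated molecules, in enthalpy at ωB97M-V/def2-TZVP//B3LYP-D3(BJ)/def2-SVP in the gas phase. What of free energy? The harmonic treatment yields a barrier of 26.9 kcal/mol above the separated molecules, in free energy (harmonic, 1 atm) at ωB97M-V/def2-TZVP//B3LYP-D3(BJ)/def2-SVP in the gas phase. Does that depend on how the low modes are handled? Their treatment after Grimme leaves a barrier of 27.9 kcal/mol above the separated molecules, in free energy (low modes after Grimme, 1 atm) at ωB97M-V/def2-TZVP//B3LYP-D3(BJ)/def2-SVP in the gas phase. A standard state is the reference at which each species is counted in a free energy, and for dissolved molecules it is given as a molarity, whereas for a gas it is given as a pressure. On that footing the harmonic route arrives at a barrier of 25.0 kcal/mol above the separated molecules, in free energy (harmonic, 1 M) at ωB97M-V/def2-TZVP//B3LYP-D3(BJ)/def2-SVP in the gas phase. The low-mode route arrives at a barrier of 26.0 kcal/mol above the separated molecules, in free energy (low modes after Grimme, 1 M) at ωB97M-V/def2-TZVP//B3LYP-D3(BJ)/def2-SVP in the gas phase.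

From where is the count to begin? The separated molecules are one possible zero, and the complex of the two partners is another. Counted from that complex, the calculation reports a barrier of 18.9 kcal/mol above the complex of the two partners, in electronic energy at ωB97M-V/def2-TZVP//B3LYP-D3(BJ)/def2-SVP in the gas phase. Free energy from the same zero shows a barrier of 21.3 kcal/mol above the complex of the two partners, in free energy (harmonic, 1 M) at ωB97M-V/def2-TZVP//B3LYP-D3(BJ)/def2-SVP in the gas phase. How far apart do the two zeros lie with the method of the geometries? Counted from the complex of the two partners the barrier in electronic energy at B3LYP-D3(BJ)/def2-SVP in the gas phase is 7.7 kcal/mol higher than counted from the separated molecules. Keep basis-set superposition in mind: with a double-zeta basis, partners that sit close use each other's basis functions, so the complex and the saddle point both come out a few kcal/mol too low relative to the separated molecules.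

Where does the step lead? The path has a reaction energy of -46.5 kcal/mol between the minima at the two ends of the path, in electronic energy at ωB97M-V/def2-TZVP//B3LYP-D3(BJ)/def2-SVP in the gas phase. It also has a reaction energy of -41.2 kcal/mol between the minima at the two ends of the path, in electronic energy at B3LYP-D3(BJ)/def2-SVP in the gas phase. The two sides show a reaction energy of -52.0 kcal/mol between the separate, relaxed molecules of the two sides, in electronic energy at ωB97M-V/def2-TZVP//B3LYP-D3(BJ)/def2-SVP in the gas phase. The blind forecast of -39.0 kcal/mol for the reaction energy in electronic energy between the separate, relaxed molecules of the two sides at ωB97M-V/def2-TZVP//B3LYP-D3(BJ)/def2-SVP in the gas phase lies 13.0 kcal/mol over the calculated value.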